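Question: for the union of two carbon-nitrogen double bonds into a four-membered ring, how high is the barrier, and what does the transition state look like?

The forecaster could see the drawn structures, the list of bonds that change, the level of theory and the medium; it could see nothing that a calculation had produced. The reaction is `C[C:5](C)=[NH:6].[H]/[N:7]=[C:9](/C)N>>C[C:5]1(C)[NH:6][C:9](C)(N)[NH:7]1`. As to names, partner A is `[H]/[N:7]=[C:9](/C)N`, which bears N7 and C9, and partner B is `C[C:5](C)=[NH:6]`, which bears C5 and N6. In the drawn structures N7 is doubly bonded to C9, and C9 also carries a methyl group and an amino group. C5 is doubly bonded to N6 and carries two methyl groups. The product `C[C:5]1(C)[NH:6][C:9](C)(N)[NH:7]1` is a ring of four atoms in which carbon and nitrogen alternate. The new bonds are C9-N6 and N7-C5. The double bonds C9-N7 and C5-N6 are each drawn single in the product.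

The forecaster reasoned that a direct union of two pi bonds would lack an easy route through in-phase orbital overlap, so that the two new bonds should be unequal at the saddle point. It reasoned that the amino group on C9 would make the lone pair on N7 more available, and that N6 would draw density away from C5. The forecaster concluded that N7-C5 should therefore be the tighter contact at the saddle point. It thought that C9 would accept electrons poorly and that N6 would donate them weakly, so that C9-N6 should still be a long contact there. The forecaster argued that nothing in the product would pull the saddle point toward the reactants, so that it should lie in the middle of the path. With neither a catalyst nor a proton relay at hand, the climb was expected to be costly.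

Now the geometry. The optimised saddle point has its reacting atoms in a ring of four, with C9-N6 measuring 2.29 Å at the transition state. On this distance, the forecast of 2.30 Å for C9-N6 is 0.01 Å longer than the calculated value and counts as a hit. The other contact appears as N7-C5 measuring 1.73 Å. The forecast of 1.85 Å for N7-C5 is 0.12 Å longer than the calculated value and counts as a hit.

How far have the bonds come? A convention is needed here: bond orders are Wiberg bond orders in the IAO basis, at B3LYP-D3(BJ)/def2-SVP. By this count C9-N6 has made 20% of its change in bond order at the transition state, while N7-C5 has made 62% of its change in bond order. The calculation also finds that on average the two forming bonds stand at 41% of their change in bond order, and it assigns a synchronicity of 0.49 at the transition state. Regarding the place of the saddle point on the path, the blind forecast that the transition state would be central holds: the saddle point is central.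

What does it cost to get there? For the energies, unless something else is named, an energy here is an electronic energy at ωB97M-V/def2-TZVP on geometries from B3LYP-D3(BJ)/def2-SVP in the gas phase, and a barrier is counted from the separated molecules. Bringing the two molecules into shape takes 9.8 kcal/mol of electronic energy to distort partner A into its transition-state shape at B3LYP-D3(BJ)/def2-SVP in the gas phase. The second molecule needs 23.3 kcal/mol of electronic energy to distort partner B into its transition-state shape at B3LYP-D3(BJ)/def2-SVP in the gas phase. Between the two fragments the analysis yields an electronic interaction energy of 11.7 kcal/mol between the two distorted partners at the transition state at B3LYP-D3(BJ)/def2-SVP in the gas phase. On the geometry's own level the climb comes out as a barrier of 44.7 kcal/mol in electronic energy above the separated molecules at B3LYP-D3(BJ)/def2-SVP in the gas phase. The refined single point returns a barrier of 46.1 kcal/mol in electronic energy above the separated molecules at ωB97M-V/def2-TZVP//B3LYP-D3(BJ)/def2-SVP in the gas phase. For the height, the blind forecast of 38.0 kcal/mol for the barrier in electronic energy above the separated molecules at ωB97M-V/def2-TZVP//B3LYP-D3(BJ)/def2-SVP in the gas phase lies 8.1 kcal/mol under the calculated value.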